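Let us start with what the forecaster has on the board and what it lacks. It has the two drawn structures, the list of bonds that change, and the question. It has no energy, no geometry, no frequency. The reactant is `[H]/[O+:5]=[C-:2]/[CH:4](C)OC`, the product `CO/[C:4](C)=[CH:2]\[OH:5]`. C2 is the divalent carbon, drawn with a formal negative charge next to a positively drawn O5 that carries a hydrogen. C2 is bonded to C4, and C4 bears a methyl group, a methoxy group and H4. In the product the former H4 sits on C2. We can read the event straight off the drawing: C4-H4 breaks, C2-H4 forms, C4-C2 rises to a double bond, and C2-O5 drops to a single bond. Only one hydrogen moves, and the reacting atoms C4, H4 and C2 close a ring of three atoms at the saddle point.

Now the reasoning from the structures alone. The forecaster reasoned that the hydroxyl oxygen on C2 feeds a lone pair into the very orbital that the migrating hydrogen has to reach. It expected this to steady the reactant, so that the shift would cost a real climb. The forecaster thought that the methoxy group on C4 would pull the other way, since C4 should take on positive character as H4 leaves with its electrons. The methyl group was expected to help a bit in the same sense. The forecaster concluded that the barrier should settle between these two pulls. On the shape, the forecaster argued that turning a divalent carbon into an ordinary alkene should release much energy. From that it inferred that the saddle point would come early, that C4-H4 would still be close to its starting length, and that C2-H4 would still be long.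

We turn to the optimised saddle point, beginning with geometry. The hydrogen starts from a C4-H4 distance of 1.11 Å at the reactant end of the path. On the way across, the computed structure has a C4-H4 distance of 1.32 Å at the transition state. For this breaking bond, the forecast of 1.28 Å for C4-H4 is 0.04 Å shorter than the calculated value and counts as a hit. The other side of the triangle shows a C2-H4 distance of 1.39 Å, on its way to a C2-H4 distance of 1.09 Å at the product end of the path. The blind forecast of 1.40 Å for C2-H4 at the transition state is 0.01 Å longer than the calculated value and counts as a hit. The motion through this point carries a single imaginary frequency of 1068i cm-1.

Next we ask how far the bonding has moved, and for that we need a convention: the bond orders are of Wiberg's kind, in the IAO basis and the charges are IAO charges, at B3LYP-D3(BJ)/def2-SVP. In the calculation, C4-H4 has made 48% of its change in bond order at the transition state, and C2-H4 has made 42% of its change in bond order. We also note that on average the two forming and breaking bonds stand at 45% of their change in bond order. As to where on the path the saddle point lies, the blind forecast that the transition state would be early does not hold: the saddle point is central.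

That leaves the height of the climb and the depth of the far side. A word on bookkeeping before we write any energy on the board: energies are given in electronic energy at ωB97M-V/def2-TZVP//B3LYP-D3(BJ)/def2-SVP in the gas phase, unless something else is named, and a barrier is counted from the minimum at the reactant end of the path. The step ends with a -40.4 kcal/mol reaction energy in electronic energy between the minima at the two ends of the path at ωB97M-V/def2-TZVP//B3LYP-D3(BJ)/def2-SVP in the gas phase. For the climb we get a barrier in electronic energy above the minimum at the reactant end of the path at ωB97M-V/def2-TZVP//B3LYP-D3(BJ)/def2-SVP in the gas phase that comes to 15.1 kcal/mol. Set against that number, the blind forecast of 22.0 kcal/mol for the barrier in electronic energy above the minimum at the reactant end of the path at ωB97M-V/def2-TZVP//B3LYP-D3(BJ)/def2-SVP in the gas phase lies 6.9 kcal/mol over the calculated value.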